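Across `C[C:4](=[O:2])[CH2:9][B:1](c1cccnc1)c1cccnc1>>C[C:4]([O:2][B:1](c1cccnc1)c1cccnc1)=[CH2:9]`, B1-O2 forms. B1-C9 breaks in the same step. As drawn, from left to right, this step is a 1,3-shift of boron from carbon to oxygen in an alpha-boryl ketone. The reactant is a methyl ketone. C4 carries the methyl group, a double bond to O2 and a single bond to the methylene carbon C9; C9 carries two hydrogens and B1. In this structure O2 is bonded to C4 alone, and the chain from O2 through C4 and C9 leads to boron. B1 is three-coordinate: besides C9, it bears two identical pyridine rings. Each of these six-membered rings is joined to boron through a ring carbon, and one ring carbon lies between that attachment carbon and the ring nitrogen. Neither ring nitrogen is bonded to boron, and no atom is drawn with a formal charge. The methyl group and the two pyridine rings take part in no bond change. In the same step as the exchange at boron, C9-C4 rises to a double bond and C4-O2 drops to a single bond. The product is a boron enolate. O2 now bridges C4 and B1, C9 is a terminal methylene carbon, and B1 bears O2 in the place of C9. Barriers from the reactant at its lowest located minimum, in electronic energy, in the gas phase, on geometries optimised at B3LYP-D3(BJ)/def2-SVP. From M06-2X/def2-TZVP to ωB97M-V/def2-TZVP this step's barrier goes from 8.9 kcal/mol to 9.0 kcal/mol: by +0.1 kcal/mol. For that change the class's median is +0.5 kcal/mol over 41 steps computed alike; eight of ten lie between +0.1 kcal/mol and +1.0 kcal/mol; this step lies at the lower edge of that span. A small median move, +0.5 kcal/mol: what counts on a next step of this class computed alike is the allowance, 0.5 kcal/mol around the barrier at M06-2X/def2-TZVP with the median added: it held in eight of ten or more of these steps. On this step itself 8.9 kcal/mol with the median added gives 9.4 kcal/mol, 0.4 kcal/mol from the 9.0 kcal/mol at ωB97M-V/def2-TZVP: within that allowance; taken as it is, the barrier at M06-2X/def2-TZVP misses that at ωB97M-V/def2-TZVP by 0.1 kcal/mol; this step is one of the 41 steps counted.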